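How do I read this step, and what does its class tell me about it?

Take the groups at the reacting atoms in `[CH:4]#[N+:3][S-:7].CO[C@H](C)[CH:8]=[O:5]>>CO[C@H](C)[C@@H:8]1[CH:4]=[N:3][S:7][O:5]1`: C4 carries one hydrogen, C8 carries one hydrogen, and the carbon bonded to C8 bears a methoxy group and a methyl group.

The step drawn here, read from left to right, is a 1,3-dipolar cycloaddition of a nitrile sulfide to a carbonyl group. This way round is one of two ways in which these two partners could add; calculation alone does not settle which way such partners take in an experiment.

The nitrile sulfide `[CH:4]#[N+:3][S-:7]` is a chain of three atoms, with C4 triple-bonded to N3, a positive charge on N3 and a negative charge on S7. Its partner `CO[C@H](C)[CH:8]=[O:5]` is an aldehyde whose C8 is double-bonded to O5. The product `CO[C@H](C)[C@@H:8]1[CH:4]=[N:3][S:7][O:5]1` is a single neutral molecule with a five-membered ring. C4-C8 is a new bond, and S7-O5 is a new bond. C8-O5 drops to a single bond, and C4-N3 is drawn double in the product. C8 is drawn as a stereocentre in the product, with its hydrogen and the methoxy-bearing side chain on it.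

All energies are electronic energies in the gas phase; both levels are run on one set of geometries, from B3LYP-D3(BJ)/def2-SVP; reaction energies are differences between the separate, relaxed molecules of the two sides. This step's reaction energy is -19.9 kcal/mol at B3LYP-D3(BJ)/def2-SVP and -30.0 kcal/mol at ωB97M-V/def2-TZVP; that is a shift of -10.1 kcal/mol. Over 63 counted steps of this class, the same change of level shifts the reaction energy by -8.3 kcal/mol in the median, by -10.0 kcal/mol to -6.9 kcal/mol in eight of ten; this step, not one of those counted, lies under that span. Given a further step of the class, its reaction energy at B3LYP-D3(BJ)/def2-SVP less 8.3 kcal/mol stands for the one at ωB97M-V/def2-TZVP; the margin is 1.7 kcal/mol, as far as that span reaches from the median; that margin is on the change of level alone. This step by the rule: -19.9 kcal/mol less 8.3 kcal/mol comes to -28.2 kcal/mol, where ωB97M-V/def2-TZVP gives -30.0 kcal/mol; 1.8 kcal/mol apart, outside the margin.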